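Which bonds have to be made and broken in `C[C@@]1(C(F)(F)F)C[C@H:9]2[C:1](=O)[O:6][C@@H:3]1[CH:8]=[CH:2]2>>O=[C:1]=[O:6].C[C@@]1(C(F)(F)F)C[CH:9]=[CH:2][CH:8]=[CH:3]1`? As drawn, from left to right, this step is a retro-Diels-Alder loss of carbon dioxide from the bicyclic adduct of a 2-pyrone and an alkene. You have two bonds to break, C9-C1 and C3-O6, and none forms. What does the reactant look like? It is a bicycle with C9 and C3 as its bridgeheads, each carrying one hydrogen, and three bridges of two atoms run between them. One is the ester bridge: C1, which bears the carbonyl oxygen, sits on C9, and O6 sits on C3. The second is the alkene bridge of C2 and C8, with C2 on C9 and C8 on C3. The third is a methylene group on C9, joined to a ring carbon on C3 that bears a methyl group and a trifluoromethyl group. What are the products? C1 departs with O6 and the carbonyl oxygen as carbon dioxide, and O6-C1 rises to a double bond. The other product is a six-membered ring, where C9-C2 and C8-C3 each rise to a double bond and C2-C8 drops to a single bond. Nothing was optimised in a solvent model: the gas-phase geometries are kept, and the energy in such a model is computed on them as they are; the level is B3LYP-D3(BJ)/def2-SVP throughout, and the kind of energy is electronic; as its zero a barrier has the reactant at its lowest located minimum. This step's barrier is 30.8 kcal/mol in a conductor-like polarizable continuum model of acetonitrile and 31.2 kcal/mol in the SMD (solvation model based on density) continuum model of acetonitrile, and the shift is +0.4 kcal/mol. In the class as counted, 400 steps, the median shift of the barrier is +0.3 kcal/mol; eight of ten lie between +0.1 kcal/mol and +0.4 kcal/mol; this step belongs to those counted and lies at the upper edge of that span. Turning to a further step of this class, add 0.3 kcal/mol to its barrier in the conductor-like model of acetonitrile to estimate the one in the SMD model of acetonitrile; the margin on that is 0.2 kcal/mol (so far does the span reach from its median); such a margin leaves each model's own error aside; with 0.2 kcal/mol of margin on 0.3 kcal/mol, eight cases of ten share the sign of the shift, while its size runs from +0.1 kcal/mol to +0.4 kcal/mol. On the present step 30.8 kcal/mol plus 0.3 kcal/mol comes out at 31.1 kcal/mol; the calculation in the SMD model of acetonitrile gives 31.2 kcal/mol, so that 0.1 kcal/mol lies between the two, inside the margin; the barrier in the conductor-like model of acetonitrile, left as it is, lies 0.4 kcal/mol from the value computed in the SMD model of acetonitrile.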